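`CCS(=O)(=O)NC(=O)C[S:5][c:8]1nn[c:7]([Br:4])[n:3]1-[c:10]1[cH:1]cc(C2CC2)c2ccc[cH:6][c:9]21`

A: Begin at the bond that turns, the one joining N3 of the triazole to C10 of the naphthalene, in this molecule: `CCS(=O)(=O)NC(=O)C[S:5][c:8]1nn[c:7]([Br:4])[n:3]1-[c:10]1[cH:1]cc(C2CC2)c2ccc[cH:6][c:9]21`.

B: Next to the axis, C7 bears a bromine, C8 bears a sulfur substituent, C1 bears a hydrogen and C9 belongs to a fused ring.

A: The sulfur S5 carries a methylene, then a carbonyl, then a nitrogen bearing an ethyl sulfonyl group. A cyclopropyl ring sits on the opposite edge of the ring that holds C10, and H6 sits on the carbon bonded to C9, in the second ring of the naphthalene.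

B: What happens here is the passage of two joined aromatic rings through one plane.

A: The drawing leaves the pairing open. Which atoms face which when the rings pass?

B: At the transition state C8 faces C1 and C7 faces C9.

A: How far does the turn carry the rings from their resting angle?

B: The twist of one ring against the other is about 80° in the form it leaves, 13° at the transition state and about 80° in the form it reaches. The torsion angle C8-N3-C10-C9 is 166° at the transition state.

A: Take the edge where the chain on C8 meets C1. What gets nearest there?

B: The nearest approach on that side is S5···H1 at 2.21 Å.

A: And on the edge that holds the bromine?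

B: Br4···H6 at 2.44 Å is the closest contact on its side at the transition state.

A: Does the bond itself, or the angle beside it, give way?

B: At the transition state N3-C10 comes to 1.46 Å; it is 1.43 Å in the form it leaves and 1.43 Å in the form it reaches. In the form it leaves the angle C7-N3-C10 is 129°, at the transition state 136°, in the form it reaches 129°.

A: How high is the barrier, then?

B: Gas phase and electronic energy hold throughout, and the start of the turn is the zero. OrbMol v2 mimics ωB97M-V/def2-TZVPD; it is a neural network potential and no DFT calculation; only one starting conformer was followed. The path crosses a saddle point 37.6 kcal/mol above the start, and the profile gives 36.1 kcal/mol for the reverse step. The end lies 1.5 kcal/mol above the start.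

A: Only this passage was computed, not the one that brings C8 past C9.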